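`CCO[C@H:4](C)[CH2:3][N+:2](C)(C)[O-:7]`

Notes to self, reading the drawing from the reacting atoms outward. N2 bears two methyl groups and O7, with a formal plus charge on N2 and a formal minus charge on O7, and its fourth bond goes to the methylene carbon C3. C3 is joined to C4, and C4 carries a methyl group, an ethoxy group through its oxygen, and the hydrogen H4; C4 is a stereocentre, with one configuration drawn. The whole reaction: `CCO[C@H:4](C)[CH2:3][N+:2](C)(C)[O-:7]>>CCO[C:4](C)=[CH2:3].C[N:2](C)[OH:7]`. The step drawn here, read from left to right, is a Cope elimination.

Left side: one molecule, an amine oxide. Right side: two neutral molecules, the enol ether `[CH2:3]=[C:4](C)OCC` and the hydroxylamine `C[N:2](C)[OH:7]`. Two bonds break and one forms. H4 passes from C4 to O7: C4-H4 breaks and H4-O7 forms. C3-N2 breaks as well, and that parts the nitrogen fragment from the carbon chain. C4-C3 rises to a double bond. On the product side, C3 is a terminal methylene and C4 has lost both its hydrogen and its stereocentre. O7 is now a hydroxyl oxygen, and neither N2 nor O7 carries a formal charge.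

The comparison is of electronic energies in the gas phase; each reaction energy is taken between the separate, relaxed molecules of the two sides; one set of geometries, optimised at B3LYP-D3(BJ)/def2-SVP, serves both levels. The reaction energy of this step is 0.4 kcal/mol at M06-2X/def2-TZVP, 0.1 kcal/mol at ωB97M-V/def2-TZVP, a shift of -0.3 kcal/mol. In this class, with 61 steps counted, the same change of level shifts the reaction energy by -0.4 kcal/mol in the median, by -0.8 kcal/mol to 0.0 kcal/mol in eight of ten; this step is among those counted and lies inside that span. For a further step in this class, take 0.4 kcal/mol off its reaction energy at M06-2X/def2-TZVP to estimate the one at ωB97M-V/def2-TZVP, with a margin of 0.4 kcal/mol (how far the span above reaches from its median); that margin is on the change of level alone. On this step: 0.4 kcal/mol less 0.4 kcal/mol gives 0.0 kcal/mol; at ωB97M-V/def2-TZVP the calculation gives 0.1 kcal/mol, 0.1 kcal/mol away, inside the margin.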